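`c1ccc([C:7]#[N+:2][CH2-:9])cc1.c1coc(C[C:1]#[CH:8])n1>>c1ccc([C:7]2=[N:2][CH2:9][CH:8]=[C:1]2Cc2ncco2)cc1`

`[CH:7]#[N+:2][CH2-:9].c1coc(C[C:1]#[CH:8])n1>>c1coc(C[C:1]2=[CH:8][CH2:9][N:2]=[CH:7]2)n1`

The two reactions drawn here belong to one class: read from left to right, each is a 1,3-dipolar cycloaddition of a nitrile ylide to an alkyne.

In both reactions the alkyne partner is the same molecule: a terminal alkyne in which C8 carries a hydrogen atom and C1 carries a methylene group. That methylene group links the triple bond to an oxazole ring, at the ring carbon between oxygen and nitrogen. The other partner in each reaction is a nitrile ylide built on the chain C7, N2, C9: C7 is triply bonded to a positively charged N2, and N2 is singly bonded to C9, a methylene carbon with a formal negative charge. Two bonds form, C7-C1 and C9-C8, and they join the two ends of the ylide to the two alkyne carbons. No bond is drawn as breaking. C1-C8, a triple bond in the alkyne, is a double bond in the product, and the carbon-nitrogen triple bond of the ylide also appears as a double bond. The one group that differs stands on C7: a phenyl ring in the phenyl member, a hydrogen atom in the hydrogen member. C7, the atom that bears it, is one end of the new bond C7-C1. Each product contains a five-membered ring of one nitrogen atom and four carbon atoms, with two double bonds. The ring runs through C7, N2, C9, C8 and C1, and C1 keeps the methylene link to the oxazole ring.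

At 1.0 kcal/mol or less a gap counts as too close to call; a barrier means, for both members, the height above the separated molecules; the energies at both levels rest on the geometries optimised at B3LYP-D3(BJ)/def2-SVP; the barriers are given in electronic energy, in the gas phase.

At B3LYP/def2-SVP the barrier is 13.4 kcal/mol for the phenyl member and 10.7 kcal/mol for the hydrogen member; the gap is 2.7 kcal/mol, and the lower barrier is the hydrogen member's.

The phenyl member comes to a barrier of 2.3 kcal/mol at B3LYP-D3(BJ)/def2-SVP, the hydrogen member to one of 4.8 kcal/mol: the two lie 2.5 kcal/mol apart, and the phenyl member has the lower barrier.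

The change from B3LYP/def2-SVP to B3LYP-D3(BJ)/def2-SVP moves the phenyl member's barrier by -11.1 kcal/mol and the hydrogen member's by -5.9 kcal/mol; taken as the hydrogen member's barrier less the phenyl member's, the gap is -2.7 kcal/mol at B3LYP/def2-SVP and +2.5 kcal/mol at B3LYP-D3(BJ)/def2-SVP, a move of 5.2 kcal/mol.

For the 242 pairs counted in this class, which 245 reactions make up, barriers move by 5.9 kcal/mol in the median, gaps by 0.7 kcal/mol, each taken without its sign; in eight of ten pairs the gap moves by 2.1 kcal/mol at most; taken over the 137 pairs whose gap is called at B3LYP/def2-SVP: the same order at B3LYP-D3(BJ)/def2-SVP in 104, the other order in 15, too close to call in 18; this pair is one of those counted.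

Where a further pair of the class comes in, the gap at B3LYP-D3(BJ)/def2-SVP is usually found within 2.1 kcal/mol of the gap at B3LYP/def2-SVP; the barriers themselves move at least twice as far: 5.9 kcal/mol in the median against 0.7 kcal/mol; these numbers leave aside how near either level comes to the truth.

The gap of this pair moves by 5.2 kcal/mol, which lies beyond the 2.1 kcal/mol that covers eight cases of ten; the pair's order turns: the hydrogen member has the lower barrier at B3LYP/def2-SVP, the phenyl member at B3LYP-D3(BJ)/def2-SVP.

How often such an estimate holds was counted on some computed cases of the class; for further cases it may hold less often.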